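In `Fc1cccc([N:7]=[N+:6]=[N-:4])c1.C[C:8]#[C:9]Br>>C[c:8]1[n:4][n:6][n:7](-c2cccc(F)c2)[c:9]1Br` two bonds have to be made, N7-C9 and N4-C8, and none has to be broken outright. Three other bonds stay in place and change their drawn form: N7-N6 and N6-N4 begin as the two cumulated double bonds of the azide, C9-C8 begins as the triple bond of the alkyne, and all three end as bonds of the new ring. The azide chain runs N7, N6, N4, with the aryl group on N7; that aryl ring carries fluorine meta to N7. As drawn, N6 bears the positive formal charge and N4 the negative one. The alkyne has a methyl group on C8 and bromine on C9, so its two ends differ, and the two ends of the azide differ as well. The labels fix the pairing: the aryl-bearing N7 goes to the bromine-bearing C9, and the terminal N4 goes to the methyl-bearing C8. Counting neighbours gives the same reaction atom by atom. C8 and C9 each start with two neighbours and end with three. N4 starts with one and ends with two, N7 starts with two and ends with three, and the central N6 keeps its two, N7 and N4. Nothing leaves: every atom of both reactants is found in the product, so this is a cycloaddition of a three-atom unit to a two-atom unit. The product is a triazole, its ring running N7, N6, N4, C8, C9, and it is drawn with no formal charges. Both new bonds form in the same step, which passes through one saddle point. There the reacting atoms N7, N6, N4, C8 and C9 form a ring of five atoms.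

Energies are electronic, at B3LYP-D3(BJ)/def2-SVP; the barrier is counted from the complex of the two partners; each number in a solvent rests on single points at the gas-phase geometries and is set against the gas phase; 0.5 kcal/mol or less counts as about the same. For this step the calculation gives a barrier of 21.8 kcal/mol in the gas phase. The conductor-like model raises the barrier by 0.9 kcal/mol in acetonitrile and raises it by 0.5 kcal/mol in toluene: the second counts as about the same as in the gas phase. SMD raises the barrier by 0.1 kcal/mol in acetonitrile and lowers it by 0.6 kcal/mol in toluene: the first counts as about the same as in the gas phase. For toluene SMD leaves the barrier 1.1 kcal/mol below the conductor-like model's, the larger of the two gaps between the models. Charges are IAO charges. The labelled atoms are N7, N6 and N4 of the azide and C8 and C9 of the alkyne, and the bonds that change at them are N7-C9 and N4-C8, which form, and N7-N6, N6-N4 and C9-C8, which end as ring bonds. The labelled atoms bear 0.26 e less charge, whatever its sign, at the transition state than at the reactant end of the path. In every 100 steps computed alike whose labelled atoms bear over 0.10 e less charge, signs aside, at the transition state, acetonitrile in the conductor-like model lowers the barrier in 31, raises it in 33 and leaves it about the same in 36: this step belongs to the 33 with the higher barrier; in SMD acetonitrile leaves this step's barrier about the same.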